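`COc1ccc([C@H:5]([CH:6]=[CH2:3])[S:9][C:2]#[N:8])cc1>>COc1ccc(/[CH:5]=[CH:6]\[CH2:3][N:8]=[C:2]=[S:9])cc1`

`C[C@@H:5]([CH:6]=[CH2:3])[S:9][C:2]#[N:8]>>C/[CH:5]=[CH:6]\[CH2:3][N:8]=[C:2]=[S:9]`

The two reactions shown share their class: either one, taken from left to right as drawn, is a [3,3]-sigmatropic rearrangement of an allylic cyanate or thiocyanate to an isocyanate or isothiocyanate.

Same in the 4-methoxyphenyl member and the methyl member: six labelled atoms, C5, C6, C3, S9, C2 and N8, and the same bond changes among them. On the left-hand side of each reaction stands the thiocyanate: C5 carries S9, S9 carries C2, C2 is triple-bonded to N8, and C5 also carries C6, which is double-bonded to the methylene end C3. On the right-hand side stands the isothiocyanate, with N8 attached to C3.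

The new bond on the right-hand side is N8-C3. S9-C5 breaks. C2-S9 rises to a double bond, and so does C5-C6. C6-C3 drops to a single bond. N8-C2 is drawn triple on the left-hand side and double on the right-hand side.

The one changed group is the substituent on C5: a 4-methoxyphenyl ring in the 4-methoxyphenyl member, a methyl group in the methyl member. On both sides of each reaction it sits directly on C5, an atom whose bonds change. On the left-hand side C5 also bears S9; on the right-hand side C5 is a carbon of the C5-C6 double bond.

One definition serves both members: right-hand side less left-hand side, taken between the reactant and the product, each at its lowest located minimum; the four numbers rest on the structures optimised in the gas phase; a difference of 1.0 kcal/mol or less is too close to call; above that, the lower reaction energy is the more negative or less positive one; only the medium changes; the reaction energies stay electronic and at B3LYP-D3(BJ)/def2-SVP.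

For the reaction energy in the gas phase the calculation returns -14.3 kcal/mol for the 4-methoxyphenyl member and -11.3 kcal/mol for the methyl member: a difference of 3.0 kcal/mol, and the 4-methoxyphenyl member lies lower.

The 4-methoxyphenyl member's reaction energy in a conductor-like polarizable continuum model of toluene amounts to -13.6 kcal/mol, the methyl member's to -9.9 kcal/mol, so that the 4-methoxyphenyl member lies 3.7 kcal/mol lower.

Subtracting the 4-methoxyphenyl member's reaction energy from the methyl member's gives the energy of a formal exchange: the methyl member's reaction forwards, the 4-methoxyphenyl member's backwards.

Between the gas phase and the conductor-like model of toluene the shifts in reaction energy are +0.7 kcal/mol for the 4-methoxyphenyl member, +1.4 kcal/mol for the methyl member; the difference reads +3.0 kcal/mol in the gas phase and +3.7 kcal/mol in the conductor-like model of toluene and so changes by 0.7 kcal/mol.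

In this class, where 205 pairs of 147 reactions are counted, a pair's difference changes by a median of 0.2 kcal/mol, against 1.5 kcal/mol for a reaction energy alone, both as sizes; in eight pairs out of ten the change is 0.5 kcal/mol or less; 151 pairs can be ranked in the gas phase, and in the conductor-like model of toluene the ranking is unchanged in 143, reversed in none and lost, as too close, in 8; this pair is part of that count.

For a pair of the class that was not counted, the difference in the gas phase serves as the estimate in the conductor-like model of toluene, to within 0.5 kcal/mol eight times out of ten; the lower member stays the lower in 143 of 151 pairs that can be ranked; for a single reaction energy the median shift is 1.5 kcal/mol, two times the difference's 0.2 kcal/mol or more; whether the continuum model is right in itself, these counts do not say.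

Held against that rule, this pair's difference changes by 0.7 kcal/mol, outside the rule's 0.5 kcal/mol; in the gas phase as in the conductor-like model of toluene, the lower reaction energy belongs to the 4-methoxyphenyl member.

How often such an estimate holds was counted on some computed cases of the class; for further cases it may hold less often.

The gas-phase reaction energies are better taken from ωB97M-V/def2-TZVP, which on the same geometries gives -5.2 kcal/mol for the 4-methoxyphenyl member and -3.2 kcal/mol for the methyl member.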